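Start from the drawing, `C[Si](C)(C)[C@H:9]1[C:4](=O)[CH:3]=[C:7]1c1ccoc1>>C[Si](C)(C)/[CH:9]=[C:7](/c1ccoc1)[CH:3]=[C:4]=O`: C9 carries a trimethylsilyl group and one hydrogen, C7 carries a furan ring, bonded through a ring carbon one atom away from the ring oxygen, C3 carries one hydrogen, and C4 carries the carbonyl oxygen. The step drawn here, read from left to right, is an electrocyclic ring opening of a cyclobutenone to a vinylketene. The left side is a four-membered ring of C9, C4, C3 and C7: a cyclobutenone, with its carbon-carbon double bond between C3 and C7 and its ketone at C4. C9 is the saturated ring carbon, bonded to C4 and C7 and drawn as a stereocentre. The right side has no four-membered ring: it's an open chain of C9, C7, C3 and C4, ending at the oxygen, a vinylketene. C4-C9 breaks. No new bond joins a fresh pair of atoms. C7-C9 rises to a double bond, C3-C7 drops to a single bond, and C4-C3 rises to a double bond. On the right, C4 has two double bonds, one to C3 and one to oxygen, and no hydrogen. C9 is no stereocentre there: it's an alkene carbon bearing the trimethylsilyl group and its hydrogen. The energies are electronic, in the gas phase; each reaction energy is taken between the reactant and the product, each at its lowest located minimum; one set of geometries, optimised at B3LYP-D3(BJ)/def2-SVP, serves both levels. For this step the calculation gives a reaction energy of 1.6 kcal/mol at M06-2X/def2-TZVP and of 3.7 kcal/mol at ωB97M-V/def2-TZVP: a shift of +2.1 kcal/mol. In this class, with 919 steps counted, the median shift is +2.5 kcal/mol, with eight of ten between +2.0 kcal/mol and +3.1 kcal/mol; among those counted, this step lies inside that span. With a further step of this class in hand, the estimate of the reaction energy at ωB97M-V/def2-TZVP is the value at M06-2X/def2-TZVP plus 2.5 kcal/mol; 0.6 kcal/mol is the margin, as far as that span reaches from the median; it is the shift's spread that the margin measures: how near either level comes to the true value is another matter. Applied to this step, the rule turns 1.6 kcal/mol into 4.1 kcal/mol (plus 2.5 kcal/mol); at ωB97M-V/def2-TZVP the calculation gives 3.7 kcal/mol, 0.4 kcal/mol away, inside the margin.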